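`O=[c:1]1[o:9][n:8][c:2](-[c:7]2ccc(C3CC3)cc2)[o:6]1`

The reactant holds a five-membered dioxazolone ring with a para-cyclopropylphenyl group as its one substituent. The aryl ring is attached through C7 to C2, and C2 is flanked by the ring atoms N8 and O6. N8 is joined to O9. O9 and O6 both sit on C1, which also bears the exocyclic carbonyl oxygen. The cyclopropyl group stands on the far side of the aryl ring from C7. The reaction as drawn is `O=[c:1]1[o:9][n:8][c:2](-[c:7]2ccc(C3CC3)cc2)[o:6]1>>O=[C:1]=[O:9].c1c[c:7]([N:8]=[C:2]=[O:6])ccc1C1CC1`.

As drawn, from left to right, this step is a loss of carbon dioxide from a dioxazolone to an isocyanate (the Lossen type).

In the drawn change C7-N8 forms, while C7-C2, N8-O9 and C1-O6 break. C2-O6 rises to a double bond in the isocyanate, and O9-C1 rises to a double bond in carbon dioxide.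

From these structures one would expect the ring opening to be the easiest part, with the fragile nitrogen-oxygen bond as its weak point. The forecaster reasoned that N8-O9 and C1-O6 should lengthen as the first motion along the path, with C1 straightening toward linear carbon dioxide. Only when nitrogen began to lose its oxygen partner should the aryl ring on C2 lean toward N8. C1-O6 would then change before C7-C2. The forecaster pictured the path in two stages, with the aryl shift as a second stage behind the ring opening. The transition state should sit near the middle of the path, with the two ring bonds stretched and C7-C2 still intact. The forecaster judged the height of the barrier from the cost of breaking a stable heterocycle into two closed-shell molecules.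

The level is B3LYP-D3(BJ)/def2-SVP in the gas phase and the energies are given in electronic energy, unless something else is named; a barrier is counted from the minimum at the reactant end of the path. The bond orders are of Wiberg's kind, in the IAO basis.

Four distances tell where the atoms stand: C7-N8, C7-C2, N8-O9 and C1-O6. 2% into the stretch of the path in which the bonds change, the electronic energy at B3LYP-D3(BJ)/def2-SVP in the gas phase stands at 12.2 kcal/mol above the minimum at the reactant end of the path; C7-N8 is 2.39 Å long (bond order 0.01), C7-C2 is 1.50 Å long (0.99), N8-O9 is 1.48 Å long (0.93), C1-O6 is 1.50 Å long (0.85).

Where does the transition state lie? The transition state lies at 33% of the stretch of the path in which the bonds change. The blind forecast that the transition state would be central holds: judged by how far the bond changes have come, the transition state is central.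

How high is it? In the calculation, the climb to the transition state comes out as a barrier of 41.8 kcal/mol in electronic energy above the minimum at the reactant end of the path at B3LYP-D3(BJ)/def2-SVP in the gas phase. The same saddle point carries a barrier of 44.9 kcal/mol in electronic energy above the minimum at the reactant end of the path at ωB97M-V/def2-TZVP//B3LYP-D3(BJ)/def2-SVP in the gas phase. On the height, the blind forecast of 36.0 kcal/mol for the barrier in electronic energy above the minimum at the reactant end of the path at B3LYP-D3(BJ)/def2-SVP in the gas phase lies 5.8 kcal/mol under the calculated value.

How do the bonds stand against each other at the transition state? N8-O9 is further along than C7-C2 at the transition state, and at the transition state, C1-O6 is further along than C7-C2. At the transition state, C7-C2 and C7-N8 are about equally far along.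

Do the bonds change together or one after the other? Along the path N8-O9 changes before C7-N8, and along the path C7-N8 lags behind C1-O6. Along the path N8-O9 changes before C7-C2. Concerning the sequence, the blind forecast that C1-O6 would change before C7-C2 along the path holds: along the path C1-O6 changes before C7-C2. The forecast that the path would run in two stages does not hold: the path has a single stage.

Then the bonds to read are C7-N8 and C7-C2. 98% into the stretch of the path in which the bonds change, the electronic energy at B3LYP-D3(BJ)/def2-SVP in the gas phase stands at 16.4 kcal/mol below the minimum at the reactant end of the path; C7-N8 is 1.45 Å long (bond order 0.92), C7-C2 is 2.05 Å long (0.08), N8-O9 is 2.75 Å long (0.00), C1-O6 is 2.56 Å long (0.01). The point at 98% of that stretch is not the path's end: its energy stands 28.4 kcal/mol above the minimum at the product end of the path. The whole step carries a reaction energy of -44.8 kcal/mol in electronic energy between the minima at the two ends of the path at B3LYP-D3(BJ)/def2-SVP in the gas phase.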